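A: Start from the reactant, `[H]/N=[C:5](/C)[C:6](O)(N=C)/[C-:1]=[O+:9]/[H]`. C6 is a carbon with four different neighbours: a hydroxyl group, a nitrogen that carries a methylene end, the imine carbon C5, and C1. C5 bears a methyl group and is doubly bonded to a nitrogen with one hydrogen. C1 is drawn with a negative formal charge and a double bond to O9, which is protonated and drawn positive.

B: And the product?

A: The product is `[H]/N=[C:5](C)\[C:1]([OH:9])=[C:6](\O)N=C`. The imine carbon now sits on C1. C1-C5 forms and C6-C5 breaks. C6-C1 rises to a double bond, and C1-O9 drops to a single bond, which leaves O9 as a plain hydroxyl group. The formal charges are gone.

B: So the whole imine group walks from one carbon to its neighbour. C1, C5 and C6 are the three reacting atoms, and they make a ring of three atoms at the transition state. What is open, then?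

A: Where on the path does the transition state lie? How do the distances from C5 to its two partners stand at points on either side of it? And how high is the climb?

B: We need conventions for that.

A: Two of them. For bonding, by bond order is meant the Wiberg bond order in the IAO basis. For energies, barriers are counted from the minimum at the reactant end of the path; unless something else is named they are given in electronic energy, in the gas phase, at B3LYP-D3(BJ)/def2-SVP.

B: Then begin at the reactant end. Look at C5 and ask which of its two partner carbons it is bonded to there.

A: The calculation finds that at 2% of the stretch of the path in which the bonds change the electronic energy at B3LYP-D3(BJ)/def2-SVP in the gas phase is 3.9 kcal/mol above the minimum at the reactant end of the path, with C1-C5 at 2.25 Å (bond order 0.08), C6-C5 at 1.62 Å (0.82).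

B: Now the position of the saddle point on that same scale.

A: According to the calculation, the transition state lies at 31% of the stretch of the path in which the bonds change.

B: Do the four changes come in separate episodes?

A: As the calculation has it, along the path the bonds change in one stage.

B: Then move on beyond the saddle point and look again at the same two distances around C5, and at the energy.

A: There the calculation finds that at 49% of the stretch of the path in which the bonds change the electronic energy at B3LYP-D3(BJ)/def2-SVP in the gas phase is 6.1 kcal/mol above the minimum at the reactant end of the path, with C1-C5 at 1.78 Å (bond order 0.67), C6-C5 at 2.03 Å (0.24).

B: That leaves the height of the climb itself.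

A: For the climb the calculation gives a barrier in electronic energy above the minimum at the reactant end of the path at B3LYP-D3(BJ)/def2-SVP in the gas phase that comes to 12.1 kcal/mol.

B: And is there a second energy on the same geometries?

A: Yes, the calculation also gives a barrier in electronic energy above the minimum at the reactant end of the path at ωB97M-V/def2-TZVP//B3LYP-D3(BJ)/def2-SVP in the gas phase that comes to 15.7 kcal/mol.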